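`[CH:8]#[N+:4][CH2-:9].CN(c1ccccc1)[C:5]#[N:1]>>CN(c1ccccc1)[C:5]1=[N:1][CH2:9][N:4]=[CH:8]1`

`[CH:8]#[N+:4][CH2-:9].CCN(C)[C:5]#[N:1]>>CCN(C)[C:5]1=[N:1][CH2:9][N:4]=[CH:8]1`

One class holds both reactions shown: taken from left to right as drawn, either one is a 1,3-dipolar cycloaddition of a nitrile ylide to a cyano group.

The single change between the two structures is one group on the amino nitrogen of the molecule that bears the cyano group: a phenyl group in the phenyl member, an ethyl group in the ethyl member. In each member, the left-hand side holds two molecules: that cyano compound, with its cyano group made up of C5 and N1, and the nitrile ylide, in which N4 stands between C8 and the methylene end C9. The right-hand side holds one molecule, with a five-membered ring of C5, N1, C9, N4 and C8. Two bonds form, C8-C5 and C9-N1, and no bond breaks. C5-N1, a triple bond on the left-hand side, is a double bond on the right-hand side. The carbon-nitrogen triple bond of the ylide appears in the ring as a double bond at N4, and the formal charges on N4 and C9 are absent from the right-hand side. The changed group stands on neither C5 nor N1. On both sides of each reaction, it is bonded to the amino nitrogen, and that nitrogen is bonded to C5, which places the group one atom away from C5.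

Structures are not part of the comparison: reactants and products are those of B3LYP-D3(BJ)/def2-SVP, and so are the harmonic frequencies; only the kind of energy changes; level and medium stay B3LYP-D3(BJ)/def2-SVP and the gas phase; a reaction energy is, for both members, the difference between the separate, relaxed molecules of the two sides, left-hand side subtracted from right-hand side; which member has the lower, that is the more negative, reaction energy is said only for differences above 1.0 kcal/mol; the conditions behind a free energy are an ideal gas at 1 atm for each molecule, and 298.15 K; two molecules end as one in both reactions: translation and rotation are given up for vibration, a loss of entropy that the free energy counts and the electronic energy does not.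

The phenyl member has a reaction energy of -68.6 kcal/mol in electronic energy, the ethyl member one of -70.0 kcal/mol: the ethyl member is lower in reaction energy by 1.4 kcal/mol.

In free energy, -49.9 kcal/mol is computed as the reaction energy of the phenyl member, -51.1 kcal/mol as that of the ethyl member; the ethyl member's reaction energy is the lower of the two, by 1.2 kcal/mol.

The difference, the ethyl member's reaction energy less the phenyl member's, is what a formal exchange would cost or give: the ethyl member's reaction forwards together with the phenyl member's backwards.

The step from electronic energy to free energy changes the reaction energy of the phenyl member by +18.7 kcal/mol and that of the ethyl member by +18.9 kcal/mol; that takes the difference from -1.4 kcal/mol to -1.2 kcal/mol: a change of 0.2 kcal/mol.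

The count for this class covers 38 pairs built from 30 reactions: this change of the kind of energy shifts a reaction energy by 18.7 kcal/mol and the difference within a pair by 0.7 kcal/mol, median sizes; in eight pairs out of ten the difference changes by at most 1.4 kcal/mol; a lower member can be named in electronic energy in 27 pairs: in free energy the same member is lower in 24, the other in 1, and the call is too close in 2; that count includes this pair.

Looking ahead to the next pair of this class, take the difference in free energy to be its value in electronic energy: within 1.4 kcal/mol of that value eight times out of ten; in 24 of the 27 ranked pairs the lower member stays the same; the 0.7 kcal/mol of a difference compares with 18.7 kcal/mol for a reaction energy on its own: at least double; the 1.4 kcal/mol reflects how the differences scatter, not how accurate the harmonic treatment is.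

Held against that rule, this pair's difference changes by 0.2 kcal/mol, within the rule's 1.4 kcal/mol; the ranking is the same both times: the ethyl member lies lower in electronic energy and in free energy.

How often such an estimate holds was counted on some computed cases of the class; for further cases it may hold less often.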